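Let us start where the forecaster started, and you can sit in the same chair. It could see the structures, the bonds that change, the level of theory, the medium and what was being asked. It could see no number from the calculation: no energy, no length, no bond order. You get the same view, and it looks like this: `CO[C:7](=[CH2:5])[O:6][CH2:2][C:8]#[C:3]CC(C)C>>CO[C:7]([CH2:5][C:3](CC(C)C)=[C:8]=[CH2:2])=[O:6]`.

As drawn, from left to right, this step is a propargyl Claisen-type [3,3]-sigmatropic rearrangement to an allene.

Now read the drawing with me. What is bonded to what in `[CH2:5]=[C:7](OC)[O:6][CH2:2][C:8]#[C:3]CC(C)C`? C7 carries the methoxy group and a double bond to the terminal carbon C5. C7 is also joined through O6 to the methylene carbon C2. C2 is bonded to C8, and C8 is triple-bonded to C3, the carbon that bears the isobutyl group.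

And what must change? The new bond C5-C3 forms and O6-C2 breaks. C7-O6 rises to a double bond, C5-C7 drops to a single bond, and C2-C8 rises to a double bond. The triple bond between C8 and C3 is drawn as a double bond on the right-hand side. You end up with `[CH2:2]=[C:8]=[C:3]([CH2:5][C:7](=[O:6])OC)CC(C)C`, in which C7 and O6 make the carbonyl of the ester group while C2, C8 and C3 make the allene. At the transition state the atoms C5, C7, O6, C2, C8 and C3 form a ring of six atoms.

What can you reason from that alone? The forecaster reasoned that C7 should develop cationic character in the bond-breaking half of the array. It argued that the methoxy group on C7 should act there as a strong donor and stabilise the movement of electrons. Such a donor should lower the barrier relative to a plain allyl vinyl ether. Against this, the forecaster expected the alkyne to be a poorer acceptor of the new bond than an alkene would be, since its pi system would have to bend out of linearity. The forecaster concluded that these two effects should pull against each other in the barrier.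

What about the shape of the transition state? The donor would loosen it, with O6-C2 somewhat further broken and C5-C3 somewhat less formed than in an unsubstituted system. Even so, the forecaster judged bond making and bond breaking to be comparably advanced. It concluded that the transition state should stand midway, with C5-C3 still long and O6-C2 clearly stretched.

Now let us open the calculation. For the energies that come next, unless something else is named, an energy here is a free energy (harmonic, 1 atm) at ωB97M-V/def2-TZVP on geometries from B3LYP-D3(BJ)/def2-SVP in the gas phase and a barrier is counted from the minimum at the reactant end of the path.

How high is the climb? Starting from `C=C(OC)OCC#CCC(C)C`, the calculation gives a 23.5 kcal/mol barrier at ωB97M-V/def2-TZVP//B3LYP-D3(BJ)/def2-SVP in the gas phase, in free energy (harmonic, 1 atm), above the minimum at the reactant end of the path. The blind forecast of 26.0 kcal/mol for the barrier in free energy (harmonic, 1 atm) above the minimum at the reactant end of the path at ωB97M-V/def2-TZVP//B3LYP-D3(BJ)/def2-SVP in the gas phase turned out 2.5 kcal/mol too high.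

And where does the path end? The step to the allene comes with a reaction energy of -39.5 kcal/mol at ωB97M-V/def2-TZVP//B3LYP-D3(BJ)/def2-SVP in the gas phase, in free energy (harmonic, 1 atm), between the minima at the two ends of the path. How many stages lie between the two ends? The path has a single stage.

Let us go to the top of that path and look at the geometry, taking the new carbon-carbon bond as our opening case. The optimised structure has C5-C3 at 2.30 Å at the transition state, and you can set that beside C5-C3 at 1.52 Å at the product end of the path. The blind forecast of 2.30 Å for C5-C3 at the transition state turned out exactly right, which counts as a hit.

What of the carbon-oxygen bond that breaks? Here you start from O6-C2 at 1.44 Å at the reactant end of the path and arrive at O6-C2 at 1.75 Å at the transition state. The forecast of 1.96 Å for O6-C2 turned out 0.21 Å too long.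

Lengths are one gauge, and you have two others available. For those, charges are IAO charges and bond orders are Wiberg bond orders in the IAO basis, at B3LYP-D3(BJ)/def2-SVP. Take the charges on the atoms of the breaking bond. The computed path has O6 with a charge of -0.36 e at the reactant end of the path and O6 with a charge of -0.42 e at the transition state. Its partner appears as C2 with a charge of -0.05 e at the reactant end of the path and C2 with a charge of -0.10 e at the transition state. On the carbons of the new bond, you find C5 with a charge of -0.39 e at the reactant end of the path and C5 with a charge of -0.38 e at the transition state, then C3 with a charge of -0.03 e at the reactant end of the path and C3 with a charge of 0.02 e at the transition state.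

What do the bond orders say? The two bonds that form and break carry a C5-C3 bond order of 0.28 and an O6-C2 bond order of 0.56. Going around the ring, you meet a C7-O6 bond order of 1.28, a C2-C8 bond order of 1.32 and a C5-C7 bond order of 1.47. Between the two alkyne carbons stands a C8-C3 bond order of 2.41.

How far along the way are the two drawn bonds, then? C5-C3 has made 29% of its change in bond order, and O6-C2 has made 39% of its change in bond order. On average the two forming and breaking bonds stand at 34% of their change in bond order. The blind forecast that the transition state would be central does not hold: the transition state is early.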